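`CC(=O)c1ccc([C@H:3]2[CH2:2][CH:9]=[N:4]2)cc1`

The reactant holds a four-membered ring made of C3, C2, C9 and N4. C3 carries a benzene ring with an acetyl group in the para position, and C3 is bonded to both C2 and N4. C2 is a methylene carbon, while C9 bears one hydrogen and stands in a double bond to N4. The step as drawn is `CC(=O)c1ccc([C@H:3]2[CH2:2][CH:9]=[N:4]2)cc1>>CC(=O)c1ccc(/[CH:3]=[N:4]/[CH:9]=[CH2:2])cc1`. The step drawn here, read from left to right, is a four-electron ring opening of a 1-azetine.

Reading the two sides against each other, C2-C3 breaks and the ring is open. C2-C9 rises to a double bond, N4-C3 rises to a double bond, and C9-N4 drops to a single bond. The product is an open chain running C2, C9, N4, C3, with the aryl group still on C3 and the acetyl group untouched.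

How high is the saddle point between these two structures? From which point is that height counted? Does the number stay put when the energies at the same geometries come from another level? The level is ωB97M-V/def2-TZVP//B3LYP-D3(BJ)/def2-SVP in the gas phase and the energies are given in electronic energy, unless something else is named; a barrier is counted from the reactant at its lowest located minimum. In the calculation, the path over the saddle point has a barrier of 30.3 kcal/mol in electronic energy above the reactant at its lowest located minimum at ωB97M-V/def2-TZVP//B3LYP-D3(BJ)/def2-SVP in the gas phase.

The end of the path offers a starting point of its own: the minimum reached by following the path back from the saddle point toward the reactant. Counted from there, the calculation finds a barrier of 30.3 kcal/mol in electronic energy above the minimum at the reactant end of the path at ωB97M-V/def2-TZVP//B3LYP-D3(BJ)/def2-SVP in the gas phase.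

Next comes the level of theory, on unchanged geometries. With the saddle point and the minima on both sides kept as optimised at B3LYP-D3(BJ)/def2-SVP, the barrier in electronic energy above the reactant at its lowest located minimum in the gas phase comes to 26.2 kcal/mol at B3LYP-D3(BJ)/def2-SVP, 29.7 kcal/mol at M06-2X/6-311+G(d,p), 30.9 kcal/mol at ωB97X-D/def2-TZVP and 30.3 kcal/mol at ωB97M-V/def2-TZVP. Two of these steps between levels can be stated on their own. In electronic energy in the gas phase, the change from B3LYP-D3(BJ)/def2-SVP to M06-2X/6-311+G(d,p)//B3LYP-D3(BJ)/def2-SVP raises the barrier, counted from the reactant at its lowest located minimum, by 3.5 kcal/mol. Likewise, in electronic energy in the gas phase, the change from B3LYP-D3(BJ)/def2-SVP to ωB97X-D/def2-TZVP//B3LYP-D3(BJ)/def2-SVP raises the barrier, counted from the reactant at its lowest located minimum, by 4.7 kcal/mol.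

Where does the path lead? The step has a -7.1 kcal/mol reaction energy in electronic energy between the minima at the two ends of the path at ωB97M-V/def2-TZVP//B3LYP-D3(BJ)/def2-SVP in the gas phase. The path also shows a -12.9 kcal/mol reaction energy in electronic energy between the minima at the two ends of the path at B3LYP-D3(BJ)/def2-SVP in the gas phase.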